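`CC(C)(C)[C:2]1=[CH:6][CH2:1]O[CH2:9]1`

Start with what sits on the ring. You have a ring of five atoms, four carbons and one oxygen, with a tert-butyl group on C2 and one hydrogen on C6, and these two carbons share the ring's double bond. The oxygen stands between C1 and C9, and each of those two carbons is a methylene carbon bearing two hydrogens. Written out with its labels, the reaction runs `CC(C)(C)[C:2]1=[CH:6][CH2:1]O[CH2:9]1>>CC(C)(C)[c:2]1[cH:6][cH:1]o[cH:9]1.[H][H]`. As drawn, from left to right, this step is a loss of dihydrogen from a five-membered ring (a 1,4-elimination across the ring).

Which hydrogens go? H1 comes from C1 and H9 from C9, one from each methylene carbon, and the other hydrogen on each of these carbons stays in place. Two bonds break, C1-H1 and C9-H9, and one bond forms, H1-H9, which makes the dihydrogen molecule. How are the two carbons that give up hydrogen connected? On one side they are linked through the ring oxygen, and on the other through C6 and C2.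

What happens among the ring carbons? C1-C6 rises to a double bond, C2-C9 rises to a double bond, and C6-C2 drops to a single bond. Does anything change at the oxygen or at the tert-butyl group? The oxygen stays bonded to C1 and C9, the tert-butyl group stays on C2, and C6 keeps its one hydrogen. And the product? It is a furan ring with two new double bonds, in which C1 and C9 each bear a single hydrogen.

Both barriers are electronic energies in the gas phase, counted from the reactant at its lowest located minimum, on geometries from B3LYP-D3(BJ)/def2-SVP. Between B3LYP/def2-SVP and B3LYP-D3(BJ)/def2-SVP this step's barrier moves by -1.2 kcal/mol: from 52.3 kcal/mol to 51.1 kcal/mol. Eight of ten of the 149 steps of its class computed alike show a move between -2.1 kcal/mol and -0.9 kcal/mol, with a median of -1.5 kcal/mol: this step lies inside that span. A next step of this class computed alike: its barrier at B3LYP/def2-SVP plus the class's median, give or take 0.6 kcal/mol, is what to expect at B3LYP-D3(BJ)/def2-SVP: it held in eight of ten or more of these steps. Held against this step: the sum, 50.8 kcal/mol, lies 0.3 kcal/mol from the barrier at B3LYP-D3(BJ)/def2-SVP, 51.1 kcal/mol: inside the allowance.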